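The one bond that has to be made in `C[C:1](/[CH:7]=[C:3](/c1ccccc1F)[CH:4]=[CH2:6])=[C:2]=O>>C[C:1]1=[CH:7][C:3](c2ccccc2F)=[CH:4][CH2:6][C:2]1=O` is C2-C6, which joins the central carbon of the ketene unit to the methylene end of the chain, and no bond has to be broken outright. Double bonds also move along the chain. C2-C1 drops to a single bond, and C2 keeps its oxygen as a carbonyl group. C1-C7 rises to a double bond, C7-C3 drops to a single bond, C3-C4 rises to a double bond, and C4-C6 drops to a single bond. The methyl group stays on C1 and the fluorophenyl group on C3. The product `CC1=CC(c2ccccc2F)=CCC1=O` carries a six-membered ring. As drawn, from left to right, this step is a six-electron ring closure of a dienylketene to a cyclohexa-2,4-dienone.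

How high is the barrier to this ring closure, and what does the word barrier mean here? One saddle point can be quoted as several numbers, all correct, according to the kind of energy read off it. Which number belongs to which kind, and how far apart do they lie? For a start, what follows is electronic energy at ωB97M-V/def2-TZVP on geometries from B3LYP-D3(BJ)/def2-SVP in the gas phase wherever nothing else is named, with each barrier counted from the minimum at the reactant end of the path. The ring closure passes over a 9.5 kcal/mol barrier in electronic energy above the minimum at the reactant end of the path at ωB97M-V/def2-TZVP//B3LYP-D3(BJ)/def2-SVP in the gas phase.

Zero-point energy is the vibrational energy that a molecule retains even in its lowest vibrational state. With this term included, the closure has a 9.1 kcal/mol barrier in electronic energy with zero-point energy above the minimum at the reactant end of the path at ωB97M-V/def2-TZVP//B3LYP-D3(BJ)/def2-SVP in the gas phase. Going from electronic energy to electronic energy with zero-point energy at B3LYP-D3(BJ)/def2-SVP in the gas phase moves the barrier, counted from the minimum at the reactant end of the path, by 0.4 kcal/mol, which counts as about the same. Thermal terms come next. The saddle point then carries an 8.5 kcal/mol barrier in enthalpy above the minimum at the reactant end of the path at ωB97M-V/def2-TZVP//B3LYP-D3(BJ)/def2-SVP in the gas phase.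

Free energy is the next kind on the way. The calculation arrives at a 10.2 kcal/mol barrier in free energy (harmonic, 1 atm) above the minimum at the reactant end of the path at ωB97M-V/def2-TZVP//B3LYP-D3(BJ)/def2-SVP in the gas phase. Going from electronic energy to free energy (harmonic, 1 atm) at B3LYP-D3(BJ)/def2-SVP in the gas phase moves the barrier, counted from the minimum at the reactant end of the path, by 0.7 kcal/mol, which counts as about the same. The low vibrational modes can be handled in a second way. That treatment gives a 9.9 kcal/mol barrier in free energy (low modes after Grimme, 1 atm) above the minimum at the reactant end of the path at ωB97M-V/def2-TZVP//B3LYP-D3(BJ)/def2-SVP in the gas phase. Going from electronic energy to free energy (low modes after Grimme, 1 atm) at B3LYP-D3(BJ)/def2-SVP in the gas phase moves the barrier, counted from the minimum at the reactant end of the path, by 0.4 kcal/mol, which counts as about the same. The standard state is the last setting to vary. The closure carries a 10.2 kcal/mol barrier in free energy (harmonic, 1 M) above the minimum at the reactant end of the path at ωB97M-V/def2-TZVP//B3LYP-D3(BJ)/def2-SVP in the gas phase, and beside it stands a 9.9 kcal/mol barrier in free energy (low modes after Grimme, 1 M) above the minimum at the reactant end of the path at ωB97M-V/def2-TZVP//B3LYP-D3(BJ)/def2-SVP in the gas phase.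

Where does the closure lead once the ring stands? The step has a -34.4 kcal/mol reaction energy in electronic energy between the minima at the two ends of the path at ωB97M-V/def2-TZVP//B3LYP-D3(BJ)/def2-SVP in the gas phase. The step shows a -33.6 kcal/mol reaction energy in electronic energy between the minima at the two ends of the path at B3LYP-D3(BJ)/def2-SVP in the gas phase.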